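`COc1cccc([C:9]([CH2:2][O:4][CH:7]=[CH2:1])=[CH2:3])c1`

The group that varies sits on C9, the middle carbon of the allyl part of each ether: a 3-methoxyphenyl ring in `COc1cccc([C:9]([CH2:2][O:4][CH:7]=[CH2:1])=[CH2:3])c1>>COc1cccc([C:9](=[CH2:2])[CH2:3][CH2:1][CH:7]=[O:4])c1`, a hydroxymethyl group in `OC[C:9]([CH2:2][O:4][CH:7]=[CH2:1])=[CH2:3]>>OC[C:9](=[CH2:2])[CH2:3][CH2:1][CH:7]=[O:4]`. Everything else in the two molecules is alike. C9 is bonded to C2 and C3, and O4 joins C2 to the vinyl carbon C7, whose other end is C1. C1-C3 forms and O4-C2 breaks. C9 stands in neither of these two bonds, and it is the direct neighbour of C3 and of C2. Along the way C7-O4 rises to a double bond and C2-C9 rises to a double bond, while C1-C7 drops to a single bond and C9-C3 drops to a single bond. In both reactions the reacting atoms C1, C7, O4, C2, C9 and C3 form a ring of six atoms at a boat transition state.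

From these structures the forecaster reasoned that C9 would become part of the developing C9-C2 double bond. It expected conjugation with the aryl ring to stabilize that bond, and it thought the meta methoxy group would change this little. The hydroxymethyl group was thought to offer no such conjugation. The forecaster argued that a weak internal contact toward O4 would favour the hydroxymethyl reactant and raise its barrier slightly. The forecaster concluded that the 3-methoxyphenyl member would have the lower barrier and guessed the size of the gap as well.

Unless something else is named, an energy here is an electronic energy at ωB97M-V/def2-TZVP on geometries from B3LYP-D3(BJ)/def2-SVP in the gas phase, and a barrier is counted from the reactant at its lowest located minimum. The blind forecast that the 3-methoxyphenyl member would have the lower barrier holds: the barrier in electronic energy above the reactant at its lowest located minimum at ωB97M-V/def2-TZVP//B3LYP-D3(BJ)/def2-SVP in the gas phase for the 3-methoxyphenyl member, 35.1 kcal/mol, is lower than that for the hydroxymethyl member, 36.8 kcal/mol. As for the size of the gap, the blind forecast of 1.5 kcal/mol for the gap by which the 3-methoxyphenyl member would lie below the other, both barriers taken in electronic energy above the reactant at its lowest located minimum at ωB97M-V/def2-TZVP//B3LYP-D3(BJ)/def2-SVP in the gas phase, came out 0.2 kcal/mol too small, which counts as a hit. In the calculation, the barrier in electronic energy above the reactant at its lowest located minimum at ωB97M-V/def2-TZVP//B3LYP-D3(BJ)/def2-SVP in the gas phase of the 3-methoxyphenyl member lies 1.7 kcal/mol below that of the hydroxymethyl member.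

Attention now moves to the two transition states. The forming bond C1-C3 ends at C3, one neighbour of C9. In the optimised structures, C1-C3 at the transition state of the 3-methoxyphenyl member, 2.38 Å, is shorter than that bond at the transition state of the hydroxymethyl member, 2.45 Å. The breaking bond O4-C2 starts from C2, the other neighbour of C9. At this second bond, O4-C2 at the transition state of the hydroxymethyl member, 1.99 Å, is longer than that bond at the transition state of the 3-methoxyphenyl member, 1.95 Å. Bond orders are Wiberg bond orders in the IAO basis, at B3LYP-D3(BJ)/def2-SVP. Measured that way, the two members are about the same in the share of its change in bond order that C1-C3 has made and the share of its change in bond order that O4-C2 has made, all at the transition state. Inside each member the two bonds can be compared as well: O4-C2 is further along than C1-C3 at the transition state of the 3-methoxyphenyl member, and O4-C2 is further along than C1-C3 at the transition state of the hydroxymethyl member. The transition state is central in both members. The end of the step comes next: the reaction energy in electronic energy between the separate, relaxed molecules of the two sides at ωB97M-V/def2-TZVP//B3LYP-D3(BJ)/def2-SVP in the gas phase for the hydroxymethyl member, -19.1 kcal/mol, and that for the 3-methoxyphenyl member, -18.8 kcal/mol, are about the same.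

Does the C1-C3 distance at the transition state go along with the barrier here?

In this pair the lower barrier in electronic energy above the reactant at its lowest located minimum at ωB97M-V/def2-TZVP//B3LYP-D3(BJ)/def2-SVP in the gas phase goes with the shorter C1-C3 distance at the transition state.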